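I read the drawing: `c1c([C@@H]2COc3cc(OC)ccc3[C@H]2O)c(OC[CH:4]=[CH2:7])[c:3]c(c1)O[C@@H]1O[C@H](CO)[C@H]([C@H](O)[C@H]1O)O>>c1c([C@H]2[C@@H](c3ccc(OC)cc3OC2)O)c2OC[CH:4][CH2:7][c:3]2c(c1)O[C@@H]1O[C@H](CO)[C@H]([C@H](O)[C@H]1O)O`. C3 is a ring carbon of the aryl group, and it carries the unpaired electron. One neighbour of C3 bears the oxygen of the sugar. The other neighbour bears the ether oxygen of the allyl group. That oxygen is joined to a methylene carbon, and this carbon to C4. C4 carries a double bond to the terminal C7. The bicyclic unit with the methoxy group sits on the next ring carbon along.

What happens here is an attack of an aryl radical on an allyl group that closes a six-membered ring.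

I write down the changes now. C7-C3 forms. C7-C4 becomes single. No bond breaks as drawn. In the product, the unpaired electron stands on C4.

Two questions come next. How close are C7 and C3 at the saddle point? How long is C7-C4 there? I take the double bond as my reference. The reactant has a C7-C4 distance of 1.32 Å at the path's start. The optimised transition state has C7-C4 at 1.35 Å at the saddle, alongside C7-C3 measuring 2.26 Å at the saddle point. The product has C7-C4 at 1.48 Å at the end of the path, alongside C7-C3 measuring 1.51 Å in the path's last minimum.

I turn to the energy. How large is the barrier, and where does the step finish? For what comes now, counting starts at the starting minimum, in gas-phase electronic energy. OrbMol v2 (a neural network potential) yielded both energies and geometries. The computation shows a barrier of 7.3 kcal/mol. For the whole step I get a -38.6 kcal/mol reaction energy from the first minimum to the last. The barrier comes from a single initial conformer. The potential was fitted to ωB97M-V/def2-TZVPD.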